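`CC(=O)[N-:6][N+:2](C)=[CH2:5].C1CC1[CH:4]=[CH2:7]`

Two bonds have to be made: C5-C7 forms and N6-C4 forms. Nothing is cut. C5-N2, drawn double in `CC(=O)[N-:6][N+:2](C)=[CH2:5]`, drops to a single bond, and C7-C4, the double bond of `C1CC1[CH:4]=[CH2:7]`, drops to a single bond as well.

What do the drawn structures say about the partners? In the three-atom unit, C5 is a methylene end joined to N2, which carries a methyl group and a positive formal charge. N2 is bonded to N6, which carries the negative formal charge and an acetyl group. In the alkene, C7 is the methylene end and C4 bears the cyclopropyl group.

What comes out? C5, N2 and N6 join C7 and C4, so a five-membered ring closes, giving `CC(=O)[N:6]1[N:2](C)[CH2:5][CH2:7][C@@H:4]1C1CC1`. The cyclopropyl carbon C4 ends up next to the acylated N6, and C4 becomes a stereocentre.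

Where was the saddle point located? Its geometry, of endo shape, and the minima on both sides of it were optimised at B3LYP-D3(BJ)/def2-SVP in the gas phase. Every other level named below is a single point on those geometries.

How high is the barrier, and by how much does the number differ when the level is changed? A convention is needed before any energy is quoted: what follows is electronic energy at B3LYP-D3(BJ)/def2-SVP in the gas phase wherever nothing else is named, with each barrier counted from the separated molecules.

The shifts are taken in the order of the levels' names, beginning with the level that differs in both dispersion term and basis set. In the calculation, set against B3LYP-D3(BJ)/def2-SVP, B3LYP/6-31G(d)//B3LYP-D3(BJ)/def2-SVP raises the barrier, counted from the separated molecules, by 9.0 kcal/mol, both in electronic energy in the gas phase.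

What does the dispersion-corrected counterpart in that same basis set give? Here, set against B3LYP-D3(BJ)/def2-SVP, B3LYP-D3(BJ)/6-31G(d)//B3LYP-D3(BJ)/def2-SVP moves the barrier, counted from the separated molecules, by 0.7 kcal/mol, which counts as about the same, both in electronic energy in the gas phase.

And the remaining level, with another functional and another basis set? For this one, set against B3LYP-D3(BJ)/def2-SVP, ωB97M-V/def2-TZVP//B3LYP-D3(BJ)/def2-SVP raises the barrier, counted from the separated molecules, by 5.3 kcal/mol, both in electronic energy in the gas phase.

Which barriers stand behind these shifts? At the geometry's own level the computed value is a 5.7 kcal/mol barrier in electronic energy above the separated molecules at B3LYP-D3(BJ)/def2-SVP in the gas phase. The single point next in the order yields a 14.7 kcal/mol barrier in electronic energy above the separated molecules at B3LYP/6-31G(d)//B3LYP-D3(BJ)/def2-SVP in the gas phase. Then comes a 5.0 kcal/mol barrier in electronic energy above the separated molecules at B3LYP-D3(BJ)/6-31G(d)//B3LYP-D3(BJ)/def2-SVP in the gas phase. The remaining single point has a 10.9 kcal/mol barrier in electronic energy above the separated molecules at ωB97M-V/def2-TZVP//B3LYP-D3(BJ)/def2-SVP in the gas phase.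

What is the energy of ring closure at each of these levels? The optimisation level has a -48.9 kcal/mol reaction energy in electronic energy between the separate, relaxed molecules of the two sides at B3LYP-D3(BJ)/def2-SVP in the gas phase. The same order of single points brings a -39.8 kcal/mol reaction energy in electronic energy between the separate, relaxed molecules of the two sides at B3LYP/6-31G(d)//B3LYP-D3(BJ)/def2-SVP in the gas phase. Next stands a -48.7 kcal/mol reaction energy in electronic energy between the separate, relaxed molecules of the two sides at B3LYP-D3(BJ)/6-31G(d)//B3LYP-D3(BJ)/def2-SVP in the gas phase. The list closes with a -50.7 kcal/mol reaction energy in electronic energy between the separate, relaxed molecules of the two sides at ωB97M-V/def2-TZVP//B3LYP-D3(BJ)/def2-SVP in the gas phase.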